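On seeing `CCC(=O)c1cc[c:4](-[c:3]2[n:6][o:5][c:1](=O)[o:9]2)o1>>CCC(=O)c1cc[c:4]([N:6]=[C:3]=[O:9])o1.O=[C:1]=[O:5]`, the first thought goes to the five-membered ring on the left and the nitrogen-oxygen single bond inside it. The step drawn here, read from left to right, is a loss of carbon dioxide from a dioxazolone to an isocyanate (the Lossen type). The ring holds C3, N6, O5, C1 and O9, and C3 carries the furan through C4. C4 is one of the two carbons next to the furan oxygen, and the other bears a propanoyl group. On the right of the arrow, N6 sits on C4, C3 stands between N6 and O9 in the isocyanate, and C1 leaves with O5 and its carbonyl oxygen as carbon dioxide. As drawn, C4-N6 forms, while C4-C3, N6-O5 and C1-O9 break; C3-O9 rises to a double bond, and O5-C1 rises to a double bond.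

The forecaster judged that the weak N6-O5 bond would be the trigger. As that bond stretched, O5 should become part of the departing carbon dioxide, and C1-O9 should have to break as well. The forecaster reasoned that N6 would grow short of electrons and would be satisfied by C4 shifting over from C3. The forecaster argued that the furan oxygen could push electron density toward C4, and that this should make the furan a good migrating group. It reasoned that this push should lower the barrier, even with some withdrawal by the propanoyl group. The forecaster expected C1-O9 to be partly broken at the transition state as the carbon dioxide began to separate. It expected C4-C3 to stretch less, because migration should trail ring opening. The forecaster concluded that the transition state would be central, with the ring bonds extended and the two bonds at C4 still distant from their final states.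

In what follows, energies are given in electronic energy with zero-point energy at ωB97M-V/def2-TZVP//B3LYP-D3(BJ)/def2-SVP in the gas phase and a barrier is counted from the reactant at its lowest located minimum, unless something else is named. The saddle point of this step has a single imaginary frequency of 428i cm-1, and the path runs in one stage. For the climb to it, the calculation gives a barrier of 40.8 kcal/mol above the reactant at its lowest located minimum, in electronic energy with zero-point energy at ωB97M-V/def2-TZVP//B3LYP-D3(BJ)/def2-SVP in the gas phase. The blind forecast of 30.0 kcal/mol for the barrier in electronic energy with zero-point energy above the reactant at its lowest located minimum at ωB97M-V/def2-TZVP//B3LYP-D3(BJ)/def2-SVP in the gas phase was 10.8 kcal/mol too low. The step as a whole carries a reaction energy that comes to -44.2 kcal/mol between the separate, relaxed molecules of the two sides, in electronic energy with zero-point energy at ωB97M-V/def2-TZVP//B3LYP-D3(BJ)/def2-SVP in the gas phase.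

Now the geometry. Of the four bonds, the link between furan and ring has C4-C3 at 1.44 Å at the reactant end of the path, and the optimised saddle point has C4-C3 at 1.50 Å at the transition state. The forecast of 1.62 Å for C4-C3 was 0.12 Å too long, which counts as a hit. Inside the ring, the carbon-oxygen bond that opens has C1-O9 at 1.39 Å at the reactant end of the path and then C1-O9 at 2.08 Å at the transition state. The forecast of 1.75 Å for C1-O9 was 0.33 Å too short. The nitrogen-oxygen bond shows N6-O5 at 1.40 Å at the reactant end of the path and then N6-O5 at 1.91 Å at the transition state. The new bond to nitrogen has C4-N6 at 2.10 Å and C4-N6 at 1.36 Å at the product end of the path.

Which bonds carry the motion across the saddle point? Of the stretching of the four forming and breaking bonds in the imaginary mode, N6-O5 makes up 43%, and of the stretching of the four forming and breaking bonds in the imaginary mode, C1-O9 makes up 36%. Of the stretching of the four forming and breaking bonds in the imaginary mode, C4-N6 makes up 21%, and of the stretching of the four forming and breaking bonds in the imaginary mode, C4-C3 makes up 0%.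

For the electronic side of the structure, by bond order is meant the Wiberg bond order in the IAO basis, by charge the IAO charge, at B3LYP-D3(BJ)/def2-SVP. The two bonds that gain double-bond character in the drawing stand with a bond order of 1.49 for C3-O9 at the transition state and a bond order of 1.65 for O5-C1. Among the ring bonds that break, the bond order of N6-O5 at the transition state, 0.37, is larger than that of C1-O9, 0.22. The oxygen O9 appears as O9 with a charge of -0.29 e at the reactant end of the path and O9 with a charge of -0.45 e at the transition state. The other oxygen on C1 appears as O5 with a charge of -0.21 e at the reactant end of the path and O5 with a charge of -0.30 e at the transition state.

How far has each bond come? In the ring, N6-O5 has made 63% of its change in bond order, and C1-O9 has made 77% of its change in bond order. At the migrating carbon, C4-N6 has made 16% of its change in bond order, and C4-C3 has made 18% of its change in bond order. The four forming and breaking bonds have made 44% of their change in bond order on average, with a synchronicity of 0.59 at the transition state. The blind forecast that the transition state would be central holds: the transition state is central.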